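At the reactant end of the path no bond has started to change, and the two partners are the diazo compound `CC(=O)[C:4](C)=[N+:3]=[N-:6]` and the alkyne `C[C:1]#[C:5]c1cccnc1`. In the diazo compound, C4 carries a methyl group and an acetyl group and is doubly bonded to N3, which bears the formal positive charge; N3 is doubly bonded to the terminal N6, which bears the formal negative charge. In the alkyne, C1 carries a methyl group, C5 carries a pyridine ring, and a triple bond joins C1 to C5.

Drawn whole, the step runs `CC(=O)[C:4](C)=[N+:3]=[N-:6].C[C:1]#[C:5]c1cccnc1>>CC(=O)[C@@:4]1(C)[N:3]=[N:6][C:1](C)=[C:5]1c1cccnc1`.

The step drawn here, read from left to right, is a 1,3-dipolar cycloaddition of a diazo compound to an alkyne.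

Two bonds form, C4-C5 and N6-C1, and they close a ring of five atoms: C4, N3, N6, C1 and C5. C4-N3 drops to a single bond. C5-C1, triple in the alkyne, is drawn as a double bond in the ring, and N3-N6 is drawn double on both sides. C4 then holds its methyl group, its acetyl group, N3 and C5. Open are three things: the lengths of the two forming bonds on the way up, the place of the transition state, and its height.

Unless something else is named, barriers are counted from the complex of the two partners and given in electronic energy, in the gas phase, at B3LYP-D3(BJ)/def2-SVP. The bond orders are of Wiberg's kind, in the IAO basis and the charges are IAO charges.

How long are C4-C5 and N6-C1, and how high is the energy, at a point on the way to the transition state? 25% into the stretch of the path in which the bonds change, the electronic energy at B3LYP-D3(BJ)/def2-SVP in the gas phase stands at 21.9 kcal/mol above the complex of the two partners; C4-C5 is 2.45 Å long (bond order 0.16), N6-C1 is 2.22 Å long (0.23).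

Where does the transition state lie? The transition state lies at 35% of the stretch of the path in which the bonds change. Judged by how far the bond changes have come at the transition state, 28% on average (under 40% early, over 60% late), the transition state is early; the per cent of the stretch says where it lies on the way, which is another measure. At the transition state the reacting atoms form a ring of five atoms, and the carbonyl group on C4 is s-trans, its oxygen on the side of its bond to C4 away from the double bond C4-N3.

How high is the transition state? It carries a barrier of 23.0 kcal/mol at B3LYP-D3(BJ)/def2-SVP in the gas phase, in electronic energy, above the complex of the two partners. Beside that stands a barrier of 25.0 kcal/mol at ωB97M-V/def2-TZVP//B3LYP-D3(BJ)/def2-SVP in the gas phase, in electronic energy, above the complex of the two partners.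

The path has a single stage. What lengths do C4-C5 and N6-C1 reach on the far side of the transition state? 97% into the stretch of the path in which the bonds change, the electronic energy at B3LYP-D3(BJ)/def2-SVP in the gas phase stands at 22.9 kcal/mol below the complex of the two partners; C4-C5 is 1.61 Å long (bond order 0.92), N6-C1 is 1.48 Å long (1.04).

The point at 97% of that stretch is not the path's end: its energy stands 13.1 kcal/mol above the minimum at the product end of the path. The step has a reaction energy of -36.0 kcal/mol at B3LYP-D3(BJ)/def2-SVP in the gas phase, in electronic energy, between the minima at the two ends of the path.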